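Bonds to track in `O=[C:8]1[CH2:7][C@H:5](OC(F)(F)F)[CH2:3]1>>O=[C:8]=[CH2:7].FC(F)(F)O[CH:5]=[CH2:3]`, by label: C7-C5, C3-C8, C7-C8 and C5-C3. The step drawn here, read from left to right, is a [2+2] cycloreversion of a cyclobutanone to a ketene and an alkene. Left side, one molecule: `O=[C:8]1[CH2:7][CH:5](OC(F)(F)F)[CH2:3]1`, a four-membered all-carbon ring bearing a ketone carbonyl and a trifluoromethoxy group. Reading the labels round the ring: C8 is the carbonyl carbon, bonded to the methylene carbons C7 and C3, and both of those are bonded to C5. C5 carries the trifluoromethoxy group through its oxygen, plus one hydrogen. Right side, two molecules: the ketene `[CH2:7]=[C:8]=O` and the alkene `[CH2:3]=[CH:5]OC(F)(F)F`. Between the two sides, C7-C5 breaks and C3-C8 breaks, so the ring is gone and two separate molecules remain. No bond joins a pair of atoms that was unbonded in the reactant. What is new on the product side is double-bond character: C7-C8 rises to a double bond, which puts C8 between the oxygen and C7 with a double bond on each side. C5-C3 rises to a double bond, with C3 as the methylene end and C5 as the end bearing the oxygen substituent. By reaction energy is meant the difference between the separate, relaxed molecules of the two sides; electronic energies in the gas phase are used throughout; only the level of the energy changes: the geometries are those of B3LYP-D3(BJ)/def2-SVP. This step's reaction energy is 25.0 kcal/mol at M06-2X/def2-TZVP and 27.2 kcal/mol at ωB97M-V/def2-TZVP: a shift of +2.2 kcal/mol. Over 53 counted steps of this class, the median shift is +2.3 kcal/mol and eight of ten fall between +2.0 kcal/mol and +2.7 kcal/mol; this step, one of those counted, lies inside that span. Given a further step of the class, the estimate of the reaction energy at ωB97M-V/def2-TZVP is the value at M06-2X/def2-TZVP plus 2.3 kcal/mol; the margin is 0.4 kcal/mol (how far the span above reaches from its median); such a margin covers the move from one level to the other and says nothing of the error left at the second. For this step the rule yields 25.0 kcal/mol plus 2.3 kcal/mol, that is 27.3 kcal/mol; the value computed at ωB97M-V/def2-TZVP is 27.2 kcal/mol, a gap of 0.1 kcal/mol, inside the margin.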